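A: Start with `COC[C@@H:4](C)/[CH:5]=[CH:2]\[CH:8]=[CH2:9]`. C4 carries H4, a methyl group and the methoxymethyl arm, and it is bonded to C5. From C5 the chain runs through C2 and C8 to the terminal methylene carbon C9, which bears no substituent.

B: And the product?

A: `COC/[C:4](C)=[CH:5]/[CH:2]=[CH:8]\[CH3:9]`. The former H4 now sits on C9, turning that end into a methyl group. As drawn, H4-C4 breaks and H4-C9 forms. C4-C5 rises to a double bond, C5-C2 drops to a single bond, C2-C8 rises to a double bond, and C8-C9 drops to a single bond.

B: So one hydrogen travels from one end of the five-carbon chain to the other, and the two double bonds move over by one position. The ether oxygen takes no part in the list of changing bonds. How high is the saddle point, and from where do you count?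

A: The convention comes before any energy: barriers are counted from the reactant at its lowest located minimum; unless something else is named they are given in electronic energy, in the gas phase, at B3LYP-D3(BJ)/def2-SVP. The saddle point and the minima on both sides were optimised there; each other level is a single point on those geometries.

B: Then what does each level give for the barrier?

A: For this hydrogen shift, on the geometries optimised at B3LYP-D3(BJ)/def2-SVP, the saddle point's and those of the minima on both sides, the barrier in electronic energy above the reactant at its lowest located minimum in the gas phase comes to 35.0 kcal/mol at B3LYP-D3(BJ)/def2-SVP, 37.7 kcal/mol at B3LYP/def2-SVP, 36.8 kcal/mol at B3LYP-D3(BJ)/def2-TZVP, 32.8 kcal/mol at PBE0-D3(BJ)/def2-SVP and 34.1 kcal/mol at PBE0-D3(BJ)/def2-TZVP.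

B: And the reaction energy at the geometry's own level?

A: The calculation finds a -5.1 kcal/mol reaction energy in electronic energy between the separate, relaxed molecules of the two sides at B3LYP-D3(BJ)/def2-SVP in the gas phase.

B: Now the shifts against the geometry's own level, in the same order of levels. What happens when the dispersion term is left out?

A: Here, in electronic energy in the gas phase, the change from B3LYP-D3(BJ)/def2-SVP to B3LYP/def2-SVP//B3LYP-D3(BJ)/def2-SVP raises the barrier, counted from the reactant at its lowest located minimum, by 2.6 kcal/mol.

B: With the other basis set?

A: For that level, in electronic energy in the gas phase, the change from B3LYP-D3(BJ)/def2-SVP to B3LYP-D3(BJ)/def2-TZVP//B3LYP-D3(BJ)/def2-SVP raises the barrier, counted from the reactant at its lowest located minimum, by 1.8 kcal/mol.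

B: And the two remaining levels?

A: Taking them one by one, in electronic energy in the gas phase, the change from B3LYP-D3(BJ)/def2-SVP to PBE0-D3(BJ)/def2-SVP//B3LYP-D3(BJ)/def2-SVP lowers the barrier, counted from the reactant at its lowest located minimum, by 2.3 kcal/mol. Finally, in electronic energy in the gas phase, the change from B3LYP-D3(BJ)/def2-SVP to PBE0-D3(BJ)/def2-TZVP//B3LYP-D3(BJ)/def2-SVP moves the barrier, counted from the reactant at its lowest located minimum, by 0.9 kcal/mol, which counts as about the same.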